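How high is the barrier for this step, and what exactly does that number count?

Let us start with the drawing, `COC(=O)[C:4]1=[C:1](c2cccc(C#N)c2)[C@H:3]2O[C@@H:7]1[CH:9]=[CH:5]2>>COC(=O)[c:4]1[c:1](-c2cccc(C#N)c2)[cH:3]o[cH:7]1.[CH:5]#[CH:9]`, and see what sits where. C4 carries the ester group and C1 carries the cyanophenyl group. C3 and C7 each hold one hydrogen and the bridging oxygen. C5 and C9 carry one hydrogen each and nothing else. The bonds that break are C3-C5 and C7-C9, and that sets the two-carbon bridge free.

The step drawn here, read from left to right, is a retro-Diels-Alder loss of an alkyne from a 7-oxanorbornadiene to a furan.

From the structures one would expect the furan ring that forms and the opened bicyclic framework to drive the step. The forecaster expected the ester group and the cyanophenyl group to help slightly by conjugating with the furan. The forecaster judged that a bare alkyne with no stabilising substituents would weigh against those gains. It reasoned that the step as drawn should therefore cost energy on balance. The forecaster thought that ending in a furan ring should keep the barrier beneath those of ordinary hydrocarbon fragmentations.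

Now for your question about the count, which needs a convention first.

Barriers are counted from the reactant at its lowest located minimum; unless something else is named they are given in electronic energy, in the gas phase, at ωB97M-V/def2-TZVP//B3LYP-D3(BJ)/def2-SVP.

Counted in that way, the calculation finds a 42.1 kcal/mol barrier in electronic energy above the reactant at its lowest located minimum at ωB97M-V/def2-TZVP//B3LYP-D3(BJ)/def2-SVP in the gas phase.

The blind forecast of 34.0 kcal/mol for the barrier in electronic energy above the reactant at its lowest located minimum at ωB97M-V/def2-TZVP//B3LYP-D3(BJ)/def2-SVP in the gas phase came out 8.1 kcal/mol too low.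

The minimum at the reactant end of the path is a starting point of its own, and from there the climb comes out as a 41.2 kcal/mol barrier in electronic energy above the minimum at the reactant end of the path at ωB97M-V/def2-TZVP//B3LYP-D3(BJ)/def2-SVP in the gas phase.

Next, keep the geometries and change the method: on the geometries optimised at B3LYP-D3(BJ)/def2-SVP, the saddle point's and those of the minima on both sides, the barrier in electronic energy above the reactant at its lowest located minimum in the gas phase comes to 39.7 kcal/mol at B3LYP-D3(BJ)/def2-SVP, 41.7 kcal/mol at B3LYP/6-31G(d), 41.3 kcal/mol at B3LYP-D3(BJ)/6-31G(d), 38.9 kcal/mol at M06-2X/def2-TZVP and 42.1 kcal/mol at ωB97M-V/def2-TZVP.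

Taken one at a time, set against B3LYP-D3(BJ)/def2-SVP, B3LYP/6-31G(d)//B3LYP-D3(BJ)/def2-SVP raises the barrier, counted from the reactant at its lowest located minimum, by 2.0 kcal/mol, both in electronic energy in the gas phase. Next in the row, set against B3LYP-D3(BJ)/def2-SVP, B3LYP-D3(BJ)/6-31G(d)//B3LYP-D3(BJ)/def2-SVP raises the barrier, counted from the reactant at its lowest located minimum, by 1.7 kcal/mol, both in electronic energy in the gas phase. The third comparison runs the other way: set against B3LYP-D3(BJ)/def2-SVP, M06-2X/def2-TZVP//B3LYP-D3(BJ)/def2-SVP moves the barrier, counted from the reactant at its lowest located minimum, by 0.8 kcal/mol, which counts as about the same, both in electronic energy in the gas phase.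

One more set of comparisons remains.

Going from the gas phase to a conductor-like polarizable continuum model of acetonitrile at B3LYP-D3(BJ)/def2-SVP, in electronic energy, moves the barrier, counted from the reactant at its lowest located minimum, by 0.3 kcal/mol, which counts as about the same. Then, going from the gas phase to the SMD (solvation model based on density) continuum model of acetonitrile at B3LYP-D3(BJ)/def2-SVP, in electronic energy, moves the barrier, counted from the reactant at its lowest located minimum, by 1.0 kcal/mol, which counts as about the same. Turning to the other medium, going from the gas phase to a conductor-like polarizable continuum model of toluene at B3LYP-D3(BJ)/def2-SVP, in electronic energy, moves the barrier, counted from the reactant at its lowest located minimum, by 0.3 kcal/mol, which counts as about the same. And finally, going from the gas phase to the SMD (solvation model based on density) continuum model of toluene at B3LYP-D3(BJ)/def2-SVP, in electronic energy, raises the barrier, counted from the reactant at its lowest located minimum, by 1.2 kcal/mol.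

That leaves where the step leads.

The path ends at a reaction energy of 13.0 kcal/mol in electronic energy between the minima at the two ends of the path at ωB97M-V/def2-TZVP//B3LYP-D3(BJ)/def2-SVP in the gas phase.

The same two ends also show a reaction energy of 11.0 kcal/mol in electronic energy between the minima at the two ends of the path at B3LYP-D3(BJ)/def2-SVP in the gas phase.

The products show a reaction energy of 17.7 kcal/mol in electronic energy between the separate, relaxed molecules of the two sides at ωB97M-V/def2-TZVP//B3LYP-D3(BJ)/def2-SVP in the gas phase.

The blind forecast of 7.0 kcal/mol for the reaction energy in electronic energy between the separate, relaxed molecules of the two sides at ωB97M-V/def2-TZVP//B3LYP-D3(BJ)/def2-SVP in the gas phase came out 10.7 kcal/mol too low.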